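`C/[CH:2]=[CH:8]\[C:7](N)=[C:9](/N)O`

The bonds to make and to break lie between C2, C7, C8 and C9 of this open-chain molecule and its ring product: `C/[CH:2]=[CH:8]\[C:7](N)=[C:9](/N)O>>C[C@@H:2]1[CH:8]=[C:7](N)[C@:9]1(N)O`. A carbon-carbon bond forms, a carbon-carbon single bond becomes a double bond and two carbon-carbon double bonds become single bonds: this pattern the step shares with the other members of its class, steps that start from one molecule, all from a public data set, all recomputed at one level. For the class it counts which bonds change and which of them share an atom, nothing else in the molecule; no member has more than 10 non-hydrogen atoms.

The reactant is a chain of four carbons, C2, C8, C7 and C9, with double bonds at C2-C8 and C7-C9, linked through the single bond C7-C8. C2 is the end that carries a methyl group and one hydrogen, and C8 carries one hydrogen. C7 carries an amino group. C9, the other end, carries an amino group and a hydroxyl group. As drawn, the methyl group and C7 stand on the same side of the C2-C8 double bond, and the amino group on C9 stands on the same side of the C7-C9 double bond as C8. The two ends of the chain join: C9-C2 forms. Nothing is cut outright in this step. C9-C7 drops to a single bond, C8-C2 drops to a single bond, and C7-C8 rises to a double bond. The product has a new four-membered carbon ring with a double bond at C7-C8, and C2 and C9 are now stereocentres, C2 with its methyl group and C9 with its amino and hydroxyl groups.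

B3LYP-D3(BJ)/def2-SVP, gas phase, for energies, geometries and harmonic frequencies alike; in this class one molecule passes through the saddle point, and both barriers count from the minimum at the reactant end of the path. No vibration is ever at rest; what all of them keep at absolute zero is the zero-point energy, and its change enters the barrier. -1.6 kcal/mol: that is the correction of this step, whose barrier is 48.8 kcal/mol in electronic energy and 47.2 kcal/mol with zero-point energy. Over 344 counted steps of the class: a median correction of -1.3 kcal/mol, -1.8 kcal/mol to -0.8 kcal/mol for four in five; this step's correction lies inside that range. With only the electronic barrier of a further step in hand: take off 1.3 kcal/mol, keep 0.5 kcal/mol as margin; at least four of five counted steps lay inside. Tried on this step: 48.8 kcal/mol with 1.3 kcal/mol taken off comes to 47.5 kcal/mol; the calculation gives 47.2 kcal/mol: 0.3 kcal/mol off, inside the margin.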